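I start at the reactant end of the path, with the structures and nothing else. The reaction as drawn is `C/[C:8]([N:7]=[N+:5]=[N-:4])=[N:3]\c1ccc(-c2ccc(F)cc2)cc1>>C[c:8]1[n:7][n:5][n:4][n:3]1-c1ccc(-c2ccc(F)cc2)cc1`.

As drawn, from left to right, this step is an azide-tetrazole ring closure.

I read the left side atom by atom. C8 carries the methyl group. C8 is double-bonded to N3 and single-bonded to N7. N3 carries the biaryl group with its fluorine, and no bond in that group changes. N7 opens a chain of three nitrogens: N7, then N5, then N4. N5 has the formal plus charge and N4 the formal minus charge. N4 is the free end of that chain.

Now the right side. It has a five-membered ring of four nitrogens and one carbon, and no formal charges. The methyl group stays on C8, and the biaryl group stays on N3.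

I compare the two sides. N3 and N4 share no bond on the left, and they share one on the right. So N3-N4 is the new bond, and it closes the ring. With the ring in its Kekulé form, three bonds already present change their order: C8-N7 goes up, while N3-C8 and N7-N5 go down. No bond breaks. I fix that list and move on.

I need the footing for every number that comes. The level is B3LYP-D3(BJ)/def2-SVP in the gas phase and the energies are given in electronic energy, unless something else is named; a barrier is counted from the minimum at the reactant end of the path. The charges are IAO charges and the bond orders are of Wiberg's kind, in the IAO basis.

The bond to watch is N3-N4. At 25% of the stretch of the path in which the bonds change the electronic energy at B3LYP-D3(BJ)/def2-SVP in the gas phase is 13.9 kcal/mol above the minimum at the reactant end of the path, with N3-N4 at 2.25 Å (bond order 0.26).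

Where does the transition state lie? The transition state lies at 33% of the stretch of the path in which the bonds change.

How high is that saddle point? The calculation gives a 14.1 kcal/mol barrier in electronic energy above the minimum at the reactant end of the path at B3LYP-D3(BJ)/def2-SVP in the gas phase, and beside it stands a 14.9 kcal/mol barrier in electronic energy above the minimum at the reactant end of the path at ωB97M-V/def2-TZVP//B3LYP-D3(BJ)/def2-SVP in the gas phase.

How far have the bond changes come at the saddle point? Judged by how far the bond changes have come, the transition state is early.

How does the path run? The path runs in one stage.

Where on the far side does the new bond reach its midpoint? N3-N4 is half changed at 59% of the stretch of the path in which the bonds change.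

I stay with N3-N4 and go on along the path. At 96% of the stretch of the path in which the bonds change the electronic energy at B3LYP-D3(BJ)/def2-SVP in the gas phase is 4.5 kcal/mol below the minimum at the reactant end of the path, with N3-N4 at 1.46 Å (bond order 1.08).

The point at 96% of that stretch is not the path's end: its energy stands 7.2 kcal/mol above the minimum at the product end of the path. Last comes a reaction energy in electronic energy between the minima at the two ends of the path at B3LYP-D3(BJ)/def2-SVP in the gas phase that comes to -11.7 kcal/mol.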